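`COC[C@@H:3]1[CH:1]=[CH:8][CH2:7][S:9]1(=O)=O`

Bonds first. C3-S9 breaks. C7-S9 breaks. Those are the two bonds that hold sulfur in the ring. I write the whole change down as `COC[C@@H:3]1[CH:1]=[CH:8][CH2:7][S:9]1(=O)=O>>COC/[CH:3]=[CH:1]/[CH:8]=[CH2:7].O=[S:9]=O` and read it atom by atom.

The reactant is `COC[C@@H:3]1[CH:1]=[CH:8][CH2:7][S:9]1(=O)=O`. It is a five-membered ring: S9, C3, C1, C8, C7. S9 carries two oxygen atoms. C3 carries the methoxymethyl group. C7 is a methylene carbon.

Now the carbon skeleton. C3-C1 rises to a double bond. C8-C7 rises to a double bond. C1-C8 drops to a single bond. Four carbons are left as an open chain, `COC/[CH:3]=[CH:1]/[CH:8]=[CH2:7]`, and sulfur leaves with its two oxygens as `O=S=O`. One molecule goes in, two come out. I commit to that bookkeeping and move on.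

What is open? How high is the saddle point of this step? Does that height stay put when the same geometries are handed to another level of theory? Does a continuum of solvent around the molecule move it?

Before any number I need a convention. Here it is: unless something else is named, an energy here is an electronic energy at ωB97M-V/def2-TZVP on geometries from B3LYP-D3(BJ)/def2-SVP in the gas phase, and a barrier is counted from the reactant at its lowest located minimum.

On that convention, the climb out of the ring comes out as a 33.9 kcal/mol barrier in electronic energy above the reactant at its lowest located minimum at ωB97M-V/def2-TZVP//B3LYP-D3(BJ)/def2-SVP in the gas phase. That is one answer to the question of height. I keep it and go to the second question.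

Same structures, other levels. Side by side, with the saddle point and the minima on both sides kept as optimised at B3LYP-D3(BJ)/def2-SVP, the barrier in electronic energy above the reactant at its lowest located minimum in the gas phase comes to 21.1 kcal/mol at B3LYP-D3(BJ)/def2-SVP, 21.4 kcal/mol at B3LYP/6-31G(d), 23.3 kcal/mol at B3LYP-D3(BJ)/6-31G(d), 29.3 kcal/mol at ωB97X-D/def2-SVP and 33.9 kcal/mol at ωB97M-V/def2-TZVP. Five quotes for one saddle point, each tied to its own level.

Next I take each one against the level that made the geometries. To begin, set against B3LYP-D3(BJ)/def2-SVP, B3LYP/6-31G(d)//B3LYP-D3(BJ)/def2-SVP moves the barrier, counted from the reactant at its lowest located minimum, by 0.2 kcal/mol, which counts as about the same, both in electronic energy in the gas phase. Next in line, set against B3LYP-D3(BJ)/def2-SVP, B3LYP-D3(BJ)/6-31G(d)//B3LYP-D3(BJ)/def2-SVP raises the barrier, counted from the reactant at its lowest located minimum, by 2.2 kcal/mol, both in electronic energy in the gas phase. Then again, set against B3LYP-D3(BJ)/def2-SVP, ωB97X-D/def2-SVP//B3LYP-D3(BJ)/def2-SVP raises the barrier, counted from the reactant at its lowest located minimum, by 8.2 kcal/mol, both in electronic energy in the gas phase. I give no ruling among them. I only note which label belongs to which quote.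

Now the third question, the surroundings. I have four cases and take them one by one. To open, going from the gas phase to a conductor-like polarizable continuum model of toluene at B3LYP-D3(BJ)/def2-SVP, in electronic energy, moves the barrier, counted from the reactant at its lowest located minimum, by 0.2 kcal/mol, which counts as about the same. Next, going from the gas phase to the SMD (solvation model based on density) continuum model of toluene at B3LYP-D3(BJ)/def2-SVP, in electronic energy, moves the barrier, counted from the reactant at its lowest located minimum, by 0.1 kcal/mol, which counts as about the same.

Two cases are left. For the third, going from the gas phase to a conductor-like polarizable continuum model of acetonitrile at B3LYP-D3(BJ)/def2-SVP, in electronic energy, moves the barrier, counted from the reactant at its lowest located minimum, by 0.1 kcal/mol, which counts as about the same. And to finish, going from the gas phase to the SMD (solvation model based on density) continuum model of acetonitrile at B3LYP-D3(BJ)/def2-SVP, in electronic energy, moves the barrier, counted from the reactant at its lowest located minimum, by 0.1 kcal/mol, which counts as about the same.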